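Which bonds have to be made and broken in `C[N+:4](C)([O-:8])[CH2:2][CH2:6]CCl>>C[N:4](C)[OH:8].ClC[CH:6]=[CH2:2]`? The step drawn here, read from left to right, is a Cope elimination. H6-O8 forms, H6-C6 breaks, C2-N4 breaks, and C6-C2 rises to a double bond. H6 passes from C6 to O8. The reactant is an amine oxide: N4 carries a formal positive charge and holds two methyl groups, C2 and O8, and O8 carries a formal negative charge. C2 is a methylene carbon bonded to C6, and C6 carries H6, a second hydrogen and a chloromethyl group. One product is dimethylhydroxylamine, `C[N:4](C)[OH:8]`, in which N4 is neutral and holds its two methyl groups and O8, and O8 bears the former H6. The other is allyl chloride, `[CH2:2]=[CH:6]CCl`, with C2 as its methylene end. One level serves throughout, B3LYP-D3(BJ)/def2-SVP, and the energies are electronic; every structure stays as optimised in the gas phase; a solvent model changes the energy alone; as its zero a barrier has the reactant at its lowest located minimum. This step has a barrier of 19.0 kcal/mol in the gas phase and one of 21.5 kcal/mol in a conductor-like polarizable continuum model of acetonitrile; that makes a shift of +2.5 kcal/mol. In the class as counted, 73 steps, the shifts centre on a median of +4.5 kcal/mol, with eight of ten inside +2.5 kcal/mol to +5.5 kcal/mol; this step belongs to those counted and lies at the lower edge of that span. Should a further step of the class come up, the class's rule gives that step's barrier in the conductor-like model of acetonitrile as the one in the gas phase plus 4.5 kcal/mol; the margin that goes with the estimate is 2.0 kcal/mol, the span's greatest distance from the median; the margin speaks of the shift alone and leaves open whether the continuum model is right. This step's barrier by the rule is 19.0 kcal/mol plus 4.5 kcal/mol, which is 23.5 kcal/mol; in the conductor-like model of acetonitrile the calculation finds 21.5 kcal/mol, so that 2.0 kcal/mol lies between the two, inside the margin; with nothing added the gap would be 2.5 kcal/mol.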